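How high is the barrier of this step, and how far does the number differ from one level of theory to another?

At the saddle point of `C1CC1[N+:3](=[CH2:2])[O-:7].Brc1ccc([C:4]#[CH:1])cc1>>Brc1ccc([C:4]2=[CH:1][CH2:2][N:3](C3CC3)[O:7]2)cc1`, the reacting atoms C1, C2, N3, O7 and C4 form a ring of five atoms, and that ring is where we look for the bonds that change.

The step drawn here, read from left to right, is a 1,3-dipolar cycloaddition of a nitrone to an alkyne.

Let us read the two partners off the drawing. In `[CH2:2]=[N+:3]([O-:7])C1CC1`, the methylene carbon C2 is doubly bonded to the positively charged N3, which also bears a cyclopropyl group and the negatively charged O7. In `[CH:1]#[C:4]c1ccc(Br)cc1`, the terminal carbon C1 is triply bonded to C4, and C4 bears the bromophenyl group. Two bonds form, C2-C1 and O7-C4. In `Brc1ccc([C:4]2=[CH:1][CH2:2][N:3](C3CC3)[O:7]2)cc1`, C2-N3 drops to a single bond and C1-C4 is drawn double, with the cyclopropyl group still on N3 and the bromophenyl group still on C4.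

The saddle point and the minima on both sides were optimised at B3LYP-D3(BJ)/def2-SVP in gas phase. Each further level in this answer is a single point on those geometries.

Three questions are open. How high is the barrier at the level of the optimisation? How large is the reaction energy there? And what do the other levels give for each?

Unless something else is named, barriers are counted from the separated molecules and given in electronic energy, in the gas phase, at B3LYP-D3(BJ)/def2-SVP.

The calculation gives a barrier of 6.8 kcal/mol in electronic energy above the separated molecules at B3LYP-D3(BJ)/def2-SVP in the gas phase. The step as a whole comes with a reaction energy that comes to -51.4 kcal/mol in electronic energy between the separate, relaxed molecules of the two sides at B3LYP-D3(BJ)/def2-SVP in the gas phase.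

Now hold the functional of the optimisation and change the basis set. The climb comes out as a barrier of 5.8 kcal/mol in electronic energy above the separated molecules at B3LYP-D3(BJ)/6-31G(d)//B3LYP-D3(BJ)/def2-SVP in the gas phase. Beside it stands a reaction energy that comes to -53.4 kcal/mol in electronic energy between the separate, relaxed molecules of the two sides at B3LYP-D3(BJ)/6-31G(d)//B3LYP-D3(BJ)/def2-SVP in the gas phase.

A further basis set with that functional comes next. Here we meet a barrier of 11.0 kcal/mol in electronic energy above the separated molecules at B3LYP-D3(BJ)/def2-TZVP//B3LYP-D3(BJ)/def2-SVP in the gas phase. The step as a whole shows a reaction energy that comes to -44.6 kcal/mol in electronic energy between the separate, relaxed molecules of the two sides at B3LYP-D3(BJ)/def2-TZVP//B3LYP-D3(BJ)/def2-SVP in the gas phase. From B3LYP-D3(BJ)/def2-SVP to B3LYP-D3(BJ)/def2-TZVP//B3LYP-D3(BJ)/def2-SVP the barrier, counted from the separated molecules, rises by 4.2 kcal/mol; both barriers are in electronic energy in the gas phase.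

Let us turn to another functional, on the same geometries, and take the two basis sets in the same order. The calculation yields a barrier of 9.9 kcal/mol in electronic energy above the separated molecules at M06-2X/6-31G(d)//B3LYP-D3(BJ)/def2-SVP in the gas phase. Alongside stands a reaction energy that comes to -57.2 kcal/mol in electronic energy between the separate, relaxed molecules of the two sides at M06-2X/6-31G(d)//B3LYP-D3(BJ)/def2-SVP in the gas phase. From B3LYP-D3(BJ)/def2-SVP to M06-2X/6-31G(d)//B3LYP-D3(BJ)/def2-SVP the barrier, counted from the separated molecules, rises by 3.1 kcal/mol; both barriers are in electronic energy in the gas phase.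

Then comes the second basis set. Now we have a barrier of 14.0 kcal/mol in electronic energy above the separated molecules at M06-2X/def2-TZVP//B3LYP-D3(BJ)/def2-SVP in the gas phase. With it goes a reaction energy that comes to -49.6 kcal/mol in electronic energy between the separate, relaxed molecules of the two sides at M06-2X/def2-TZVP//B3LYP-D3(BJ)/def2-SVP in the gas phase. From B3LYP-D3(BJ)/def2-SVP to M06-2X/def2-TZVP//B3LYP-D3(BJ)/def2-SVP the barrier, counted from the separated molecules, rises by 7.2 kcal/mol; both barriers are in electronic energy in the gas phase.

One more functional remains, taken with that second basis set. Its climb comes out as a barrier of 9.0 kcal/mol in electronic energy above the separated molecules at PBE0-D3(BJ)/def2-TZVP//B3LYP-D3(BJ)/def2-SVP in the gas phase. The step as a whole shows a reaction energy that comes to -53.9 kcal/mol in electronic energy between the separate, relaxed molecules of the two sides at PBE0-D3(BJ)/def2-TZVP//B3LYP-D3(BJ)/def2-SVP in the gas phase. From B3LYP-D3(BJ)/def2-SVP to PBE0-D3(BJ)/def2-TZVP//B3LYP-D3(BJ)/def2-SVP the barrier, counted from the separated molecules, rises by 2.2 kcal/mol; both barriers are in electronic energy in the gas phase.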